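`CC[C@@:5]1(c2ccc(Cl)cc2)[CH2:2][C:7](=O)[O:1]1>>CC[C:5](c1ccc(Cl)cc1)=[O:1].O=[C:7]=[CH2:2]`

`CC[C@@:5]1(c2ccccc2OC)[CH2:2][C:7](=O)[O:1]1>>CC[C:5](c1ccccc1OC)=[O:1].O=[C:7]=[CH2:2]`

Taken from left to right as drawn, the one reaction is a [2+2] cycloreversion of a beta-lactone to a ketene and a carbonyl compound and so is the other.

In both reactions a four-membered ring stands on the left-hand side: O1, C7, C2 and C5, with C7 bearing an exocyclic carbonyl oxygen and C5 bearing an ethyl group and an aryl group. In both reactions, too, a single molecule stands on the left-hand side and two molecules stand on the right-hand side. One of these two is ketene, which holds C7 and C2; the other is the carbonyl compound, which holds C5 and O1 and carries the ethyl group and the aryl group. In both members C2-C5 is lost and O1-C7 is lost. C5-O1 rises to a double bond. C2-C7 rises to a double bond. C5 is a stereocentre on the left-hand side and is none on the right-hand side. The one group that is changed is the aryl group. In the 4-chlorophenyl member, the chlorine stands on the ring carbon three bonds from the ring carbon attached to C5. In the 2-methoxyphenyl member, the methoxy group stands on the ring carbon next to the one attached to C5. On each side of each reaction the aryl group sits directly on C5, an atom whose bonds change, and the chlorine and the methoxy group sit further off.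

The four numbers rest on the structures optimised at B3LYP-D3(BJ)/def2-SVP, on which the harmonic frequencies are computed at the same level; one definition serves both members: right-hand side less left-hand side, taken between the separate, relaxed molecules of the two sides; which member has the lower, that is the more negative, reaction energy is said only for differences above 1.0 kcal/mol; what is compared throughout is the reaction energy at B3LYP-D3(BJ)/def2-SVP in the gas phase; in the free energies the temperature is 298.15 K and each molecule is an ideal gas at 1 atm; two product molecules have more free motion than the one reactant had, and only the free energy counts that gain of entropy. The 4-chlorophenyl member's reaction energy in electronic energy amounts to 25.5 kcal/mol, the 2-methoxyphenyl member's to 28.5 kcal/mol, so that the 4-chlorophenyl member lies 3.0 kcal/mol lower. The 4-chlorophenyl member has a reaction energy of 8.4 kcal/mol in free energy, the 2-methoxyphenyl member one of 10.9 kcal/mol, so that the 4-chlorophenyl member lies 2.5 kcal/mol lower. On paper, the 2-methoxyphenyl member's reaction forwards and the 4-chlorophenyl member's backwards add up to an exchange, whose energy is the 2-methoxyphenyl member's reaction energy less the 4-chlorophenyl member's. As the kind of energy changes, the 4-chlorophenyl member's reaction energy shifts by -17.1 kcal/mol, the 2-methoxyphenyl member's by -17.6 kcal/mol: the difference goes from +3.0 kcal/mol to +2.5 kcal/mol, a change of 0.5 kcal/mol. For 170 pairs from 138 reactions of the class, 0.6 kcal/mol is the median size of a difference's change, 17.6 kcal/mol that of a reaction energy's shift; in eight pairs out of ten the change is 1.1 kcal/mol or less; of 136 pairs with a lower member in electronic energy, that member is still the lower in free energy in 124, the other one in none, and the call is too close in 12; this pair is part of that count. In the case of one more pair from this class, take the difference as it stands in electronic energy and use that value in free energy: eight pairs out of ten stay within 1.1 kcal/mol; of the 136 ranked pairs the ranking survives in 124; for a single reaction energy the median shift is 17.6 kcal/mol, two times the difference's 0.6 kcal/mol or more; the counts compare one setting with the other and give no verdict on the harmonic treatment. The rule, applied to this pair, misses by 0.5 kcal/mol, within the 1.1 kcal/mol allowed; and the 4-chlorophenyl member keeps the lower reaction energy from electronic energy to free energy.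

How often such an estimate holds was counted on some computed cases of the class; for further cases it may hold less often.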